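`C/[CH:2]=[CH:1]\N.C[NH:5][CH:8]=O`

An amino group sits on C1 and a methyl group on C2, the two carbons of the double bond in the enamine, and each of these carbons also bears one hydrogen. In the formamide, N5 bears a methyl group and one hydrogen, while C8 bears the carbonyl oxygen and one hydrogen. The step as drawn is `C/[CH:2]=[CH:1]\N.C[NH:5][CH:8]=O>>C[C@H:2]([C@H:1](N)[CH:8]=O)[NH:5]C`.

A carbon-carbon bond forms, a carbon-nitrogen bond forms, a carbon-nitrogen bond breaks and a carbon-carbon double bond becomes a single bond: this step and the other members of its class, steps that start from two molecules, taken from a public data set and computed anew, share this pattern of bonds. The class takes in which changing bonds share an atom and leaves out all else in a structure; in size the members go up to 10 non-hydrogen atoms.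

Which bonds change between these labelled atoms? The amide bond is the one that is lost: N5-C8 breaks. Its two atoms end up on the two carbons of the double bond, C8 on the amino-bearing carbon and N5 on the methyl-bearing carbon. C8-C1 forms, N5-C2 forms, and C1-C2 drops to a single bond.

What do the reacting atoms make up at the saddle point? C1, C2, N5 and C8 form a ring of four atoms there, joined in that order.

What is new in the product? C1 now bears an aldehyde group through C8, beside its amino group. C2 now bears a methylamino group through N5, beside its methyl group. Both of these carbons are stereocentres as drawn.

The two barriers told here count from the separated molecules; in this class two molecules meet at the saddle point; all at B3LYP-D3(BJ)/def2-SVP, geometries and harmonic frequencies too, as ideal gases at 298.15 K and 1 atm each. A free energy of activation holds more than the electronic barrier: the changes in zero-point energy and thermal enthalpy, and the entropy change times minus the temperature. +15.4 kcal/mol: that is the correction of this step, whose barrier is 52.2 kcal/mol in electronic energy and 67.6 kcal/mol in free energy. +15.1 kcal/mol is the entropy term by itself: where two molecules moved and turned freely, one unit does so at the saddle point, and the rest has become vibration. Among 210 steps of this class the correction runs from +12.6 kcal/mol to +15.5 kcal/mol in four cases of five, with +14.1 kcal/mol as its median; the step told here lies inside that range. On a further step of the class add 14.1 kcal/mol to the electronic barrier and keep a margin of 1.5 kcal/mol: that held in at least four of five counted steps. Checked on this step itself: 66.3 kcal/mol from the rule, 67.6 kcal/mol from the calculation, a distance of 1.3 kcal/mol, inside the margin.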